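`C[C:2]1=[C:1](C(F)(F)F)[C@H:8]2[O:9][C:7](=O)[C@:5]1(Cl)[CH:10]=[CH:11]2`

The bonds to watch are C5-C7 and C8-O9, in the reaction as drawn for the trifluoromethyl member: `C[C:2]1=[C:1](C(F)(F)F)[C@H:8]2[O:9][C:7](=O)[C@:5]1(Cl)[CH:10]=[CH:11]2>>O=[C:7]=[O:9].C[c:2]1[c:5](Cl)[cH:10][cH:11][cH:8][c:1]1C(F)(F)F`. Both of them break. C7 and O9 form one bridge of a bicyclic lactone, with the carbonyl carbon C7 bonded to C5 and the ring oxygen O9 bonded to C8. They leave as carbon dioxide, in which O9-C7 rises to a double bond. The carbons that stay behind, C1, C2, C5, C10, C11 and C8, end up as a benzene ring in `C[c:2]1[c:5](Cl)[cH:10][cH:11][cH:8][c:1]1C(F)(F)F`. On that ring the methyl group on C2 stands between the chlorine on C5 and the group on C1, and C8, C11 and C10 each carry a hydrogen.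

Look at the starting lactone as a chemist planning to use it would. C5 and C8 are the two bridgeheads, and three bridges run between them, each two atoms long: C2 and C1, joined by a double bond; C10 and C11, also joined by a double bond; and C7 and O9. The bridgeheads are different. C5 carries chlorine and the carbonyl carbon, while C8 carries a hydrogen and the ring oxygen. Anyone hoping to use such a lactone as a hidden benzene ring wants to know how high the climb to carbon dioxide is. Does the group on C1 change that height?

All four members share this skeleton, the methyl group on C2 and the chlorine on C5. What varies is the group on C1. The members are trifluoromethyl, `C[C:2]1=[C:1](C(F)(F)F)[C@@H:8]2[CH:11]=[CH:10][C@@:5]1(Cl)[C:7](=O)[O:9]2`; methylthio, `CS[C:1]1=[C:2](C)[C@@:5]2(Cl)[CH:10]=[CH:11][C@@H:8]1[O:9][C:7]2=O`; bromo, `C[C:2]1=[C:1](Br)[C@H:8]2[CH:11]=[CH:10][C@:5]1(Cl)[C:7](=O)[O:9]2`; and phenyl, `C[C:2]1=[C:1](c2ccccc2)[C@@H:8]2[CH:11]=[CH:10][C@@:5]1(Cl)[C:7](=O)[O:9]2`. The methylthio member is written starting from its sulfur end, yet its labels put the sulfur on C1, and C1 is again the neighbour of C8. In every member C1 is bonded directly to C8 and stands two bonds from C5. Sorted by the atom attached to C1, the members fall into three groups: carbon in the trifluoromethyl and phenyl members, sulfur in the methylthio member, and bromine in the bromo member. Do the two members with carbon on C1 end up with one height of barrier, and the sulfur and bromine members with another?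

Now the height of the climb. Unless something else is named, an energy here is an electronic energy at ωB97M-V/def2-TZVP on geometries from B3LYP-D3(BJ)/def2-SVP in the gas phase, and a barrier is counted from the reactant at its lowest located minimum. Taking the members in the order drawn above, the barrier in electronic energy above the reactant at its lowest located minimum at ωB97M-V/def2-TZVP//B3LYP-D3(BJ)/def2-SVP in the gas phase for the trifluoromethyl member, 18.4 kcal/mol, is lower than that for the methylthio member, 19.8 kcal/mol. For the remaining pair, the barrier in electronic energy above the reactant at its lowest located minimum at ωB97M-V/def2-TZVP//B3LYP-D3(BJ)/def2-SVP in the gas phase for the bromo member, 19.2 kcal/mol, and that for the phenyl member, 19.5 kcal/mol, are about the same. Across all four, the calculation finds a range of 1.4 kcal/mol between the lowest and the highest value of the barrier in electronic energy above the reactant at its lowest located minimum at ωB97M-V/def2-TZVP//B3LYP-D3(BJ)/def2-SVP in the gas phase in the series. The second set of barriers in the calculation comes with a range of 1.2 kcal/mol between the lowest and the highest value of the barrier in electronic energy above the reactant at its lowest located minimum at B3LYP-D3(BJ)/def2-SVP in the gas phase in the series.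

What else moves from member to member? Every reaction here makes carbon dioxide and a benzene ring, so the overall energy change is the natural thing to ask about next. How much energy comes out in each case? For the four reactions, in rising order of the reaction energy in electronic energy between the separate, relaxed molecules of the two sides at ωB97M-V/def2-TZVP//B3LYP-D3(BJ)/def2-SVP in the gas phase: the trifluoromethyl member, -46.7 kcal/mol, and the bromo member, -46.2 kcal/mol, about the same; the methylthio member, -44.4 kcal/mol, and the phenyl member, -44.2 kcal/mol, about the same.

Then on to the transition state itself, where the two breaking bonds can be looked at one by one. By bond order is meant the Wiberg bond order in the IAO basis, at B3LYP-D3(BJ)/def2-SVP. C1 is the neighbour of C8, so the carbon-oxygen bond is the one to ask about. How long has C8-O9 become at the transition state? The optimised structures have C8-O9 measuring 1.86 Å at the transition state of the trifluoromethyl member and C8-O9 measuring 1.89 Å at the transition state of the methylthio member. Beside them stand C8-O9 measuring 1.88 Å at the transition state of the bromo member and C8-O9 measuring 1.89 Å at the transition state of the phenyl member.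

How evenly do the two bonds go? The computed values are a synchronicity of 0.86 at the transition state of the trifluoromethyl member and a synchronicity of 0.82 at the transition state of the methylthio member. Next come a synchronicity of 0.83 at the transition state of the bromo member and a synchronicity of 0.79 at the transition state of the phenyl member.

And how far along is the whole change at that point? For the first two drawings, the two breaking bonds have made 41% of their change in bond order on average at the transition state of the trifluoromethyl member, and the two breaking bonds have made 40% of their change in bond order on average at the transition state of the methylthio member. For the other two, the two breaking bonds have made 41% of their change in bond order on average at the transition state of the bromo member, and the two breaking bonds have made 40% of their change in bond order on average at the transition state of the phenyl member. The transition state of the trifluoromethyl member is central, and the transition state of the methylthio member is central. The transition state of the bromo member is central.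

Now the phenyl member on its own, bond by bond. Here C5-C7 stands at 32% of its change in bond order at the transition state of the phenyl member, and C8-O9 stands at 48% of its change in bond order. At the transition state of the phenyl member, C8-O9 is further along than C5-C7. For this member, the transition state of the phenyl member is early.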